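What could the forecaster see, and what not? It saw two drawn molecules, the bonds that change, and the question put to it. It saw no energy, no length and no bond order. Partner A is `C=[CH:4]C`, which bears H4 and C4, and partner B is `N=[C:5](N)[NH2:3]`, which bears N3 and C5. As drawn, C4 carries a methyl group, a methylene end and H4. C5 carries three nitrogen atoms, of which N3 is an amino nitrogen. The bond C4-C5 forms and the bond H4-N3 forms, while C4-H4 breaks and C5-N3 breaks. The products are `[H]/N=C(\N)C(=C)C` and `N`. At the saddle point the reacting atoms make a ring of four atoms.

The forecaster reasoned that an exchange of sigma bonds between neutral closed-shell partners across four centres would be among the costliest kinds of elementary step. It reasoned that the four atoms would be forced into a nearly rectangular arrangement with poor overlap, and that the hydrogen would have to travel between two distant heavy atoms. The forecaster argued that the substituents would add to the cost. In the forecaster's view the lone pair of each amino nitrogen would strengthen its carbon-nitrogen bond by delocalisation into the central carbon, and that support would be given up as N3 departs. The forecaster thought that a hydrogen on a trigonal carbon would be bound more firmly than one on an alkyl carbon. It reasoned that the stabilisation of the product would come only once the new carbon-carbon bond was largely made, so that the saddle point would not come early. From all this the forecaster expected a very high barrier. It expected a forming carbon-carbon bond that was still long, a carbon-hydrogen bond that was stretched, and a transition state midway between the two ends of the path.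

What has to be known to begin with? The geometry of the four-atom ring. For the new carbon-carbon contact the optimised structure has a C4-C5 distance of 2.25 Å at the transition state, to be set beside a C4-C5 distance of 1.50 Å at the product end of the path. The blind forecast of 2.10 Å for C4-C5 at the transition state was 0.15 Å too short, which counts as a hit. How far has the hydrogen left its carbon? The path starts with a C4-H4 distance of 1.10 Å at the reactant end of the path and reaches a C4-H4 distance of 1.80 Å at the transition state. As to this stretch, the forecast of 1.40 Å for C4-H4 was 0.40 Å too short. Where is the hydrogen then? The saddle point shows an H4-N3 distance of 1.09 Å, and the remaining edge of the ring shows a C5-N3 distance of 1.53 Å.

Lengths alone do not tell how far each bond has changed, and a second measure is needed: by bond order is meant the Wiberg bond order in the IAO basis, by charge the IAO charge, at B3LYP-D3(BJ)/def2-SVP. By this measure C4-H4 stands at 83% of its change in bond order at the transition state, and H4-N3 stands at 72% of its change in bond order. For the two bonds at C5, C4-C5 stands at 30% of its change in bond order, and C5-N3 stands at 25% of its change in bond order. What do the four come to as a whole? The calculation finds that on average the four forming and breaking bonds stand at 53% of their change in bond order. On the place of the saddle point along the path: the blind forecast that the transition state would be central holds: the transition state is central.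

Which partner pays for reaching this geometry? In the calculation the electronic distortion energy of partner B at B3LYP-D3(BJ)/def2-SVP in the gas phase, 22.6 kcal/mol, is smaller than that of partner A, 71.4 kcal/mol. Against that cost stands an electronic interaction energy of -19.9 kcal/mol between the two distorted partners at the transition state at B3LYP-D3(BJ)/def2-SVP in the gas phase.

How high is the climb, then? A convention has to be fixed here: what follows is electronic energy at ωB97M-V/def2-TZVP on geometries from B3LYP-D3(BJ)/def2-SVP in the gas phase wherever nothing else is named, with each barrier counted from the complex of the two partners. The two ends of the path are separated by a -0.2 kcal/mol reaction energy in electronic energy between the minima at the two ends of the path at ωB97M-V/def2-TZVP//B3LYP-D3(BJ)/def2-SVP in the gas phase. Between them the computed path passes over a barrier of 83.7 kcal/mol in electronic energy above the complex of the two partners at ωB97M-V/def2-TZVP//B3LYP-D3(BJ)/def2-SVP in the gas phase. For the height, the blind forecast of 78.0 kcal/mol for the barrier in electronic energy above the complex of the two partners at ωB97M-V/def2-TZVP//B3LYP-D3(BJ)/def2-SVP in the gas phase was 5.7 kcal/mol too low.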